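What could the forecaster see? It had the structures, the bonds that change, the level and the medium, and it had no number from the calculation. The reaction as drawn is `[CH2:4]=[N+:8]=[N-:3].COc1cccc([C:1]#[C:2]C)c1>>COc1cccc([C:1]2=[C:2](C)[CH2:4][N:8]=[N:3]2)c1`. The step drawn here, read from left to right, is a 1,3-dipolar cycloaddition of a diazo compound to an alkyne. Partner A is `[CH2:4]=[N+:8]=[N-:3]`, which bears N3, C4 and N8, and partner B is `C[C:2]#[C:1]c1cccc(OC)c1`, which bears C1 and C2.

Start with the drawing. In partner B, C1 carries the aryl ring and C2 carries a methyl group, and the methoxy group sits meta to the alkyne on that ring. Two bonds form, C4-C2 and N3-C1. They close a ring of five atoms in the product: C1, C2, C4, N8 and N3. What has to be known beyond the drawing? Three things: how high the barrier is, how long the forming bonds are at the transition state, and where that transition state sits on the path.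

The forecaster reasoned that an internal alkyne would be less activated than an electron-poor one. It expected a barrier somewhat above that of a small unactivated alkyne. The forecaster argued that the aryl ring on C1 could delocalize partial charge as C4 attacked C2. It expected C4-C2 to be the shorter forming bond and N3-C1 to be noticeably longer. The forecaster judged that the step would be strongly exothermic, and it concluded that the transition state should be early, with both forming bonds still long.

How high, then, is the barrier? Unless the sentence names something else, read every energy as electronic energy at ωB97M-V/def2-TZVP on geometries from B3LYP-D3(BJ)/def2-SVP in the gas phase and every barrier as measured from the separated molecules. The calculation first offers a 16.0 kcal/mol barrier above the separated molecules, in electronic energy at B3LYP-D3(BJ)/def2-SVP in the gas phase. The answer to the question is a 19.4 kcal/mol barrier above the separated molecules, in electronic energy at ωB97M-V/def2-TZVP//B3LYP-D3(BJ)/def2-SVP in the gas phase. The blind forecast of 19.5 kcal/mol for the barrier in electronic energy above the separated molecules at ωB97M-V/def2-TZVP//B3LYP-D3(BJ)/def2-SVP in the gas phase lies 0.1 kcal/mol over the calculated value and counts as a hit.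

What does the whole step come to in energy? The calculation returns a -55.6 kcal/mol reaction energy between the separate, relaxed molecules of the two sides, in electronic energy at ωB97M-V/def2-TZVP//B3LYP-D3(BJ)/def2-SVP in the gas phase.

What must each partner pay to reach the saddle point? The electronic distortion energy of partner B at B3LYP-D3(BJ)/def2-SVP in the gas phase, 11.0 kcal/mol, is smaller than that of partner A, 16.0 kcal/mol. The distorted pair then has an electronic interaction energy of -10.9 kcal/mol between the two distorted partners at the transition state at B3LYP-D3(BJ)/def2-SVP in the gas phase. Which pair of frontier orbitals stands closest? The gap from the HOMO of partner B to the LUMO of partner A at B3LYP-D3(BJ)/def2-SVP, 4.6 eV, is smaller than the gap from the HOMO of partner A to the LUMO of partner B at B3LYP-D3(BJ)/def2-SVP, 5.3 eV.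

Next come the forming bonds themselves, and the sceptic asks for each one separately. The optimised structure has C4-C2 measuring 2.18 Å at the transition state. The forecast of 2.22 Å for C4-C2 is 0.04 Å longer than the calculated value and counts as a hit. For the second bond, the same structure has N3-C1 measuring 2.47 Å. The forecast of 2.55 Å for N3-C1 is 0.08 Å longer than the calculated value and counts as a hit. At the close of the path stand C4-C2 measuring 1.49 Å at the product end of the path and N3-C1 measuring 1.44 Å.

Lengths alone leave open how much bonding is present, and that needs a definition. By bond order is meant the Wiberg bond order in the IAO basis, by charge the IAO charge, at B3LYP-D3(BJ)/def2-SVP. The saddle point shows C4-C2 with a bond order of 0.34 at the transition state and N3-C1 with a bond order of 0.20. Among the bonds already present in the partners, it has C4-N8 with a bond order of 1.30, C2-C1 with a bond order of 2.45 and N8-N3 with a bond order of 2.32.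

How far along the way from reactants to product is that? C4-C2 stands at 33% of its change in bond order, and N3-C1 stands at 18% of its change in bond order. On average the two forming bonds stand at 26% of their change in bond order. The blind forecast that the transition state would be early holds: the saddle point is early.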